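Here is the problem I set myself. Take the step `O=[C:6]1C(O)(C[CH:7]=[CH2:9])C[O:2]1>>O=[C:6]1C2(O)C[O:2][CH:7](C2)[CH2:9]1`, in which one molecule rearranges into one molecule. How high is the barrier, and what are the distances of the three forming and breaking bonds at the transition state? For the convention of the answer, barriers are counted from the reactant as the data set optimised it on its own; unless something else is named they are given in electronic energy, in the gas phase, at B3LYP-D3/TZVP. Bond orders and charges are ours, at B3LYP-D3(BJ)/def2-SVP on the geometries of the RGD1 data set; the energies are that set's own, at B3LYP-D3/TZVP; the set assigned the saddle point to this reaction with a trained classifier, and it reports no path followed from it at a DFT level. The data set lists this step in the opposite direction: the side told here as the reactant is the one that it lists as the product, and the barrier told here is counted from the data set's own energies of the saddle point and of that side.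

I read the reactant. It is `O=[C:6]1C(O)(C[CH:7]=[CH2:9])C[O:2]1`. I see a ring of four atoms: the carbonyl carbon C6, a carbon that bears a hydroxyl group, a methylene carbon, and the ring oxygen O2. O2 is bonded to C6. The carbon with the hydroxyl group also bears an allyl chain, and that chain holds the double bond between C7 and C9. C9 is the terminal methylene carbon.

Now I read the product, `O=[C:6]1C2(O)C[O:2][CH:7](C2)[CH2:9]1`. C6 keeps its carbonyl oxygen. Its ring neighbour is now C9 in place of O2. O2 sits on C7. I count two rings that share atoms, so the product is bicyclic.

I commit to the bond list. C6-O2 breaks. C9-C6 forms. C7-O2 forms. The double bond C7-C9 drops to a single bond. The four reacting atoms are C6, O2, C7 and C9, and at the saddle point they make a ring of four atoms.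

What kind of transition state is this? How long are the three bonds there? The geometry of the calculation shows 1.76 Å for C6-O2 and 1.78 Å for C9-C6 and 2.31 Å for C7-O2 at the transition state.

Lengths of unlike bonds are hard for me to set side by side. I turn to bond orders, and by bond order is meant the Wiberg bond order in the IAO basis, by charge the IAO charge, at B3LYP-D3(BJ)/def2-SVP on the data set's geometries. How do the two new bonds stand against each other? On that point, the bond order of C9-C6 at the transition state, 0.59, is larger than that of C7-O2, 0.22. In shares of change, C9-C6 has made 60% of its change in bond order at the transition state, and C7-O2 has made 23% of its change in bond order. What about the breaking bond? Here C6-O2 has made 52% of its change in bond order. Against the new bond to oxygen, at the transition state, C7-O2 is less advanced than C6-O2. What remains of the alkene? The calculation gives C7-C9 with a bond order of 1.32 at the transition state.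

Where does the saddle point stand between the two sides? As an average, the three forming and breaking bonds have made 45% of their change in bond order on average. The calculation's verdict: this is a central transition state.

Where does the charge sit on the four atoms? The calculation puts -0.52 e on O2 at the transition state and 0.41 e on C6. On the alkene carbons it puts -0.32 e on C9 and 0.06 e on C7.

Now the energy. How high is the climb? The calculation gives a barrier of 59.9 kcal/mol in electronic energy at B3LYP-D3/TZVP in the gas phase (above the reactant as the data set optimised it on its own). How do the two sides compare? The calculation gives a reaction energy in electronic energy at B3LYP-D3/TZVP in the gas phase (between the molecules of the two sides, each as the data set optimised it on its own) that comes to -9.6 kcal/mol. And the way back? For that the calculation gives a 69.5 kcal/mol reverse barrier in electronic energy at B3LYP-D3/TZVP in the gas phase (above the product as the data set optimised it on its own).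

In short: a barrier of 59.9 kcal/mol in electronic energy at B3LYP-D3/TZVP in the gas phase (above the reactant as the data set optimised it on its own); C6-O2 at 1.76 Å and C9-C6 at 1.78 Å and C7-O2 at 2.31 Å at the transition state.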